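In `Cc1cccc([S@@H+:2][Si-:7](C)C)c1>>Cc1cccc([S:2][SiH:7](C)C)c1` the bonds at stake are two: Si7-H2 forms and S2-H2 breaks. As drawn, from left to right, this step is a shift of a hydrogen from sulfur to silicon in the Lewis adduct of a silylene with a single thiol molecule, the second half of the insertion into the S-H bond, computed in the gas phase.

Read from the drawing, the left side carries a positive formal charge on S2 and a negative one on Si7. S2 holds the methylphenyl ring, H2 and Si7, while Si7 holds two methyl groups. On the right both formal charges are gone: S2 holds the ring and Si7, and Si7 holds two methyl groups, S2 and the former H2. H2 thus travels between two atoms that are already joined to each other, and the ring and the methyl groups keep their bonds.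

How high is the saddle point between these two structures? What happens to that height when bare electronic energy gives way to other kinds of energy? And what happens when the same geometries are taken to other levels?

A height needs a convention. Unless something else is named, an energy here is an electronic energy at ωB97M-V/def2-TZVP on geometries from B3LYP-D3(BJ)/def2-SVP in the gas phase and a barrier is counted from the reactant at its lowest located minimum. For this step, the calculation finds a barrier that comes to 12.1 kcal/mol in electronic energy above the reactant at its lowest located minimum at ωB97M-V/def2-TZVP//B3LYP-D3(BJ)/def2-SVP in the gas phase.

The first correction to the bare number concerns vibration. Zero-point energy is the vibrational energy that a molecule retains in its lowest vibrational state. With that term included, the step shows a barrier that comes to 9.9 kcal/mol in electronic energy with zero-point energy above the reactant at its lowest located minimum at ωB97M-V/def2-TZVP//B3LYP-D3(BJ)/def2-SVP in the gas phase. Going from electronic energy to electronic energy with zero-point energy at B3LYP-D3(BJ)/def2-SVP in the gas phase lowers the barrier, counted from the reactant at its lowest located minimum, by 2.2 kcal/mol.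

Enthalpy is the next kind of energy to place. Here the step has a barrier that comes to 9.8 kcal/mol in enthalpy above the reactant at its lowest located minimum at ωB97M-V/def2-TZVP//B3LYP-D3(BJ)/def2-SVP in the gas phase. Going from electronic energy to enthalpy at B3LYP-D3(BJ)/def2-SVP in the gas phase lowers the barrier, counted from the reactant at its lowest located minimum, by 2.3 kcal/mol.

Free energy comes after it, in its harmonic form. The step then has a barrier that comes to 9.6 kcal/mol in free energy (harmonic, 1 atm) above the reactant at its lowest located minimum at ωB97M-V/def2-TZVP//B3LYP-D3(BJ)/def2-SVP in the gas phase. Going from electronic energy to free energy (harmonic, 1 atm) at B3LYP-D3(BJ)/def2-SVP in the gas phase lowers the barrier, counted from the reactant at its lowest located minimum, by 2.5 kcal/mol.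

The treatment of low modes is the next choice. With that treatment the step shows a barrier that comes to 9.8 kcal/mol in free energy (low modes after Grimme, 1 atm) above the reactant at its lowest located minimum at ωB97M-V/def2-TZVP//B3LYP-D3(BJ)/def2-SVP in the gas phase. Going from electronic energy to free energy (low modes after Grimme, 1 atm) at B3LYP-D3(BJ)/def2-SVP in the gas phase lowers the barrier, counted from the reactant at its lowest located minimum, by 2.3 kcal/mol.

The standard state is the last choice. The harmonic route now gives a barrier that comes to 9.6 kcal/mol in free energy (harmonic, 1 M) above the reactant at its lowest located minimum at ωB97M-V/def2-TZVP//B3LYP-D3(BJ)/def2-SVP in the gas phase. The route with treated low modes gives a barrier that comes to 9.8 kcal/mol in free energy (low modes after Grimme, 1 M) above the reactant at its lowest located minimum at ωB97M-V/def2-TZVP//B3LYP-D3(BJ)/def2-SVP in the gas phase. Going from electronic energy to free energy (harmonic, 1 M) at B3LYP-D3(BJ)/def2-SVP in the gas phase lowers the barrier, counted from the reactant at its lowest located minimum, by 2.5 kcal/mol. Going from electronic energy to free energy (low modes after Grimme, 1 M) at B3LYP-D3(BJ)/def2-SVP in the gas phase lowers the barrier, counted from the reactant at its lowest located minimum, by 2.3 kcal/mol.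

Everything so far rests on one level for the energies. The structures can stay fixed while the electronic method changes. Across the levels at hand, the barrier in electronic energy above the reactant at its lowest located minimum in the gas phase, always with the saddle point and the minima on both sides as optimised at B3LYP-D3(BJ)/def2-SVP, comes to 7.6 kcal/mol at B3LYP-D3(BJ)/def2-SVP, 9.0 kcal/mol at B3LYP-D3(BJ)/6-31G(d), 7.4 kcal/mol at PBE0-D3(BJ)/def2-SVP, 10.6 kcal/mol at ωB97X-D/def2-TZVP and 12.1 kcal/mol at ωB97M-V/def2-TZVP. Each level can also be held against the level of the geometries. First, set against B3LYP-D3(BJ)/def2-SVP, B3LYP-D3(BJ)/6-31G(d)//B3LYP-D3(BJ)/def2-SVP raises the barrier, counted from the reactant at its lowest located minimum, by 1.4 kcal/mol; both barriers are in electronic energy in the gas phase. Second, set against B3LYP-D3(BJ)/def2-SVP, PBE0-D3(BJ)/def2-SVP//B3LYP-D3(BJ)/def2-SVP moves the barrier, counted from the reactant at its lowest located minimum, by 0.2 kcal/mol: the two values count as about the same; both barriers are in electronic energy in the gas phase. Third, set against B3LYP-D3(BJ)/def2-SVP, ωB97X-D/def2-TZVP//B3LYP-D3(BJ)/def2-SVP raises the barrier, counted from the reactant at its lowest located minimum, by 3.0 kcal/mol; both barriers are in electronic energy in the gas phase.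

Where the step leads remains to be said. Beyond the saddle point the path runs on to `Cc1cccc(S[SiH](C)C)c1`. The step carries a reaction energy that comes to -55.4 kcal/mol in electronic energy between the minima at the two ends of the path at B3LYP-D3(BJ)/def2-SVP in the gas phase. It ends with a reaction energy that comes to -57.8 kcal/mol in electronic energy between the minima at the two ends of the path at ωB97M-V/def2-TZVP//B3LYP-D3(BJ)/def2-SVP in the gas phase.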